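In `C[C:2]#[N+:5][CH2-:7]` the methyl group sits on C2, and the other end of the chain is the methylene end, C7, which carries two hydrogens and the formal negative charge. Between them stands N5, with the formal positive charge. C2 carries no hydrogen. In `C1COC([C:9]#[N:3])O1` the cyano group supplies both reacting atoms of this partner: its carbon is C9 and its nitrogen is N3. The cyano group is attached to a saturated ring of five atoms, two of them oxygen, and that ring is joined to C9 through the carbon lying between the two oxygens. The product is `C[C:2]1=[N:5][CH2:7][N:3]=[C:9]1C1OCCO1`.

As drawn, from left to right, this step is a 1,3-dipolar cycloaddition of a nitrile ylide to a nitrile.

Two bonds form, C2-C9 and C7-N3, and no bond is drawn as breaking. The product holds every atom of both partners, so nothing is lost along the way. Read around the new ring, the atoms run C2, C9, N3, C7, N5 and back to C2. The methyl group stays on C2, and the oxygen ring stays on C9. C9 and N3 are joined by a triple bond in the starting material and by a double bond in the product, and so are C2 and N5.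

Energies are given in electronic energy at B3LYP-D3(BJ)/def2-SVP in the gas phase, unless something else is named, and a barrier is counted from the complex of the two partners. By bond order is meant the Wiberg bond order in the IAO basis, by charge the IAO charge.

The distances to watch are those between C2 and C9 and between C7 and N3: 2% into the stretch of the path in which the bonds change, the electronic energy at B3LYP-D3(BJ)/def2-SVP in the gas phase stands at 3.8 kcal/mol above the complex of the two partners; C2-C9 is 2.60 Å long (bond order 0.08), C7-N3 is 2.94 Å long (0.04).

Where does the transition state lie? The transition state comes at 38% of the stretch of the path in which the bonds change.

How high does it stand? The calculation gives a 7.4 kcal/mol barrier in electronic energy above the complex of the two partners at B3LYP-D3(BJ)/def2-SVP in the gas phase. Beside it stands an 8.9 kcal/mol barrier in electronic energy above the complex of the two partners at ωB97M-V/def2-TZVP//B3LYP-D3(BJ)/def2-SVP in the gas phase.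

How far have the bond changes come at that place? Judged by how far the bond changes have come at the transition state, 22% on average (under 40% early, over 60% late), the transition state is early; the per cent of the stretch says where it lies on the way, which is another measure.

The atoms to look at there are again C2 and C9, and C7 and N3: 38% into the stretch of the path in which the bonds change, the electronic energy at B3LYP-D3(BJ)/def2-SVP in the gas phase stands at 7.4 kcal/mol above the complex of the two partners; C2-C9 is 2.19 Å long (bond order 0.29), C7-N3 is 2.56 Å long (0.18).

At 38% of that stretch the path is not yet at its end: the energy there lies 65.7 kcal/mol above the minimum at the product end of the path. The step comes out with a reaction energy of -58.3 kcal/mol in electronic energy between the minima at the two ends of the path at B3LYP-D3(BJ)/def2-SVP in the gas phase.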